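Two nitrile oxides meet one alkyne. In `FC(F)(F)[C:9]#[N+:5][O-:3].CCO[C:8]#[CH:4]>>CCO[c:8]1[c:9](C(F)(F)F)[n:5][o:3][cH:4]1` a trifluoromethyl group sits on C9, the carbon bonded to N5, and in `Fc1ccc([C:9]#[N+:5][O-:3])cc1.CCO[C:8]#[CH:4]>>CCO[c:8]1[c:9](-c2ccc(F)cc2)[n:5][o:3][cH:4]1` a 4-fluorophenyl ring sits on that same atom. The alkyne carries an ethoxy group on C8, and C4 bears a hydrogen. The new bonds are C9-C8 and O3-C4, and a five-membered ring closes. The one change stands directly on an atom that takes on a new bond.

What should this change do to the barrier? The forecaster reasoned that the ethoxy group would make the alkyne electron-rich and raise its filled orbital. It reasoned that the decisive pairing should be that filled orbital with the empty orbital of the dipole. The trifluoromethyl group on C9 should pull the empty orbital down sharply, while the 4-fluorophenyl ring should act as a weak acceptor. The forecaster argued that bending the dipole would cost the ring its conjugation. The trifluoromethyl group was thought to have no such loss to bear. The forecaster expected the lower barrier for the trifluoromethyl member and guessed a figure for the gap.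

Unless something else is named, an energy here is an electronic energy at ωB97M-V/def2-TZVP on geometries from B3LYP-D3(BJ)/def2-SVP in the gas phase and a barrier is counted from the separated molecules. The blind forecast that the trifluoromethyl member would have the lower barrier holds: the barrier in electronic energy above the separated molecules at ωB97M-V/def2-TZVP//B3LYP-D3(BJ)/def2-SVP in the gas phase for the trifluoromethyl member, 14.1 kcal/mol, is lower than that for the 4-fluorophenyl member, 15.9 kcal/mol. On the gap itself, the blind forecast of 3.0 kcal/mol for the gap by which the trifluoromethyl member would lie below the other, both barriers taken in electronic energy above the separated molecules at ωB97M-V/def2-TZVP//B3LYP-D3(BJ)/def2-SVP in the gas phase, came out 1.2 kcal/mol too large, which counts as a hit.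

What separates the two barriers in the calculation? Here the barrier in electronic energy above the separated molecules at ωB97M-V/def2-TZVP//B3LYP-D3(BJ)/def2-SVP in the gas phase of the trifluoromethyl member lies 1.8 kcal/mol below that of the 4-fluorophenyl member.

What do the two transition states look like? The changed group stands on C9. The bond to ask about now is C9-C8. C9-C8 at the transition state of the 4-fluorophenyl member, 2.23 Å, is longer than that bond at the transition state of the trifluoromethyl member, 2.17 Å.

The other forming bond is O3-C4. O3-C4 at the transition state of the 4-fluorophenyl member, 2.33 Å, is shorter than that bond at the transition state of the trifluoromethyl member, 2.47 Å.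

How far have the two forming bonds come? Bond orders are Wiberg bond orders in the IAO basis, at B3LYP-D3(BJ)/def2-SVP. The mean share of their change in bond order that the two forming bonds have made at the transition state of the 4-fluorophenyl member, 20%, and that at the transition state of the trifluoromethyl member, 20%, are about the same, and the transition state is early in both members.

How evenly do they change? The synchronicity at the transition state of the 4-fluorophenyl member, 0.91, is larger than that at the transition state of the trifluoromethyl member, 0.85.

Where does the step end? The reaction energy in electronic energy between the separate, relaxed molecules of the two sides at ωB97M-V/def2-TZVP//B3LYP-D3(BJ)/def2-SVP in the gas phase for the 4-fluorophenyl member, -87.5 kcal/mol, is higher than that for the trifluoromethyl member, -91.9 kcal/mol.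

Does the O3-C4 distance at the transition state go along with the barrier in this pair?

In this pair the lower barrier in electronic energy above the separated molecules at ωB97M-V/def2-TZVP//B3LYP-D3(BJ)/def2-SVP in the gas phase goes with the longer O3-C4 distance at the transition state.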